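The question is which bonds change in this step and how high its barrier is. As drawn, with the reacting atoms labelled, the step is `CC[C:5](=[O:2])/[C:7](C(=O)C(F)(F)F)=[C:4](/C)[O:6][SiH3:1]>>CC/[C:5]([O:2][SiH3:1])=[C:7](\C(=O)C(F)(F)F)[C:4](C)=[O:6]`. As drawn, from left to right, this step is a 1,5-shift of a silyl group between the two oxygens of a silyl enol ether of a 1,3-dicarbonyl compound. C7 stands between C5 and C4 and carries a trifluoroacetyl group; none of the bonds inside that group changes in this step. C5 is a ketone carbon: it bears an ethyl group and is doubly bonded to O2. C4 bears a methyl group, is doubly bonded to C7 and singly bonded to O6. O6 carries the silyl group, in which Si1 holds three hydrogens. No hydrogen sits on C4, C5 or C7. The atoms O2, C5, C7, C4 and O6 make an open chain of five atoms, and the reactant `CC[C:5](=[O:2])/[C:7](C(=O)C(F)(F)F)=[C:4](/C)[O:6][SiH3:1]` holds no ring. Si1 is bonded at the O6 end of that chain, and O2 at the other end is bonded to C5 alone. In the step, O2-Si1 forms and O6-Si1 breaks. Along the chain, C5-C7 rises to a double bond and C4-O6 rises to a double bond, while O2-C5 drops to a single bond and C7-C4 drops to a single bond. In the product `CC/[C:5]([O:2][SiH3:1])=[C:7](/[C:4](C)=[O:6])C(=O)C(F)(F)F`, C5 bears the ethyl group and the silylated O2, and C4 bears the methyl group and a carbonyl oxygen, O6; C7 keeps the trifluoroacetyl group. Counted from the reactant at its lowest located minimum: electronic energies, gas phase, geometries from B3LYP-D3(BJ)/def2-SVP throughout. At M06-2X/def2-TZVP this step's barrier is 3.8 kcal/mol, at ωB97M-V/def2-TZVP 3.5 kcal/mol: a move by -0.3 kcal/mol. The 100 steps of its class computed alike show -1.3 kcal/mol in the median for that change, eight of ten between -1.8 kcal/mol and -0.6 kcal/mol: this step lies over the upper end of that span. Add the class's median to a barrier at M06-2X/def2-TZVP: in eight of ten or more of these steps the sum lay within 0.7 kcal/mol of the barrier at ωB97M-V/def2-TZVP; on a next step of the class allow for as much. For this step the sum is 2.5 kcal/mol and the barrier at ωB97M-V/def2-TZVP 3.5 kcal/mol: 1.0 kcal/mol apart, outside the allowance; taken as it is, the barrier at M06-2X/def2-TZVP misses that at ωB97M-V/def2-TZVP by 0.3 kcal/mol; this step is itself among the 100 steps counted.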